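`O=[N+]([O-])c1ccc([C:5]2=[CH:1][C:9](=O)[C@H:6]2Cl)cc1`

C5 carries a benzene ring with a nitro group at the position opposite. C6, next to it, carries a chlorine atom and one hydrogen. C9 carries the ketone oxygen, and C1, between C5 and C9, carries one hydrogen. The drawn ring of the starting molecule has four carbon atoms, and all four of them are labelled. Which of their bonds change?

The reaction as drawn is `O=[N+]([O-])c1ccc([C:5]2=[CH:1][C:9](=O)[C@H:6]2Cl)cc1>>O=[N+]([O-])c1ccc(/[C:5]([CH:1]=[C:9]=O)=[CH:6]\Cl)cc1`. C9-C6 breaks, so the ring opens. C9-C1 rises to a double bond, and C5-C6 rises to a double bond as well, while C1-C5 drops to a single bond. The chlorine atom stays on C6 and the benzene ring stays on C5.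

As drawn, from left to right, this step is an electrocyclic ring opening of a cyclobutenone to a vinylketene.

On which geometries do the energies of this step stand? The saddle point and the minima on both sides were optimised at B3LYP-D3(BJ)/def2-SVP, in gas phase. Every other level here is a single point on those geometries. The level is B3LYP-D3(BJ)/def2-SVP in the gas phase and the energies are given in electronic energy, unless something else is named; a barrier is counted from the reactant at its lowest located minimum.

What does a change of level do to the barrier of this one saddle point? For a first further level, going from B3LYP-D3(BJ)/def2-SVP to B3LYP-D3(BJ)/6-31G(d)//B3LYP-D3(BJ)/def2-SVP, in electronic energy in the gas phase, moves the barrier, counted from the reactant at its lowest located minimum, by 0.4 kcal/mol, which counts as about the same. For a second, going from B3LYP-D3(BJ)/def2-SVP to ωB97X-D/6-311+G(d,p)//B3LYP-D3(BJ)/def2-SVP, in electronic energy in the gas phase, raises the barrier, counted from the reactant at its lowest located minimum, by 4.1 kcal/mol.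

How high, then, are the barriers themselves? Taking the geometry's own level as the starting entry, the step carries a barrier in electronic energy above the reactant at its lowest located minimum at B3LYP-D3(BJ)/def2-SVP in the gas phase that comes to 23.0 kcal/mol. The next entry is a barrier in electronic energy above the reactant at its lowest located minimum at B3LYP-D3(BJ)/6-31G(d)//B3LYP-D3(BJ)/def2-SVP in the gas phase that comes to 23.4 kcal/mol. The third entry is a barrier in electronic energy above the reactant at its lowest located minimum at ωB97X-D/6-311+G(d,p)//B3LYP-D3(BJ)/def2-SVP in the gas phase that comes to 27.1 kcal/mol.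

What stands between the ring `O=C1C=C(c2ccc([N+](=O)[O-])cc2)[C@@H]1Cl` and the opened chain `O=C=C/C(=C/Cl)c1ccc([N+](=O)[O-])cc1`? The step comes with a 0.1 kcal/mol reaction energy in electronic energy between the separate, relaxed molecules of the two sides at B3LYP-D3(BJ)/def2-SVP in the gas phase. The next entry is a 1.9 kcal/mol reaction energy in electronic energy between the separate, relaxed molecules of the two sides at B3LYP-D3(BJ)/6-31G(d)//B3LYP-D3(BJ)/def2-SVP in the gas phase. The third entry is a 2.9 kcal/mol reaction energy in electronic energy between the separate, relaxed molecules of the two sides at ωB97X-D/6-311+G(d,p)//B3LYP-D3(BJ)/def2-SVP in the gas phase.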